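The problem as it is set: the diol `C=C[C@@H](O)[C@@H](C)O` is asked to fall apart into two enols in one step, `C=[CH:6][C@@H:8](O)[C@@H:4](C)[OH:2]>>C/[CH:4]=[CH:8]/O.C=[CH:6][OH:2]`. How high is the barrier, and what is the reaction energy between the two sides? The convention for the answer: unless something else is named, an energy here is an electronic energy at B3LYP-D3/TZVP in the gas phase, and a barrier is counted from the reactant as the data set optimised it on its own. Bond orders and charges are ours, at B3LYP-D3(BJ)/def2-SVP on the geometries of the RGD1 data set; the energies are that set's own, at B3LYP-D3/TZVP; the set assigned the saddle point to this reaction with a trained classifier, and it reports no path followed from it at a DFT level.

What has to be known at the start? Which bonds change, and that can be read off the drawn structures. In the reactant O2 is the hydroxyl oxygen on C4, the carbon that bears the methyl group. C4 is bonded to C8, which carries the other hydroxyl group, and C8 is bonded to the vinyl carbon C6. In the products O2 sits on C6, so C6-O2 forms. The bond C8-C6 breaks and the bond C4-O2 breaks. C8-C4 rises to a double bond. The four atoms O2, C4, C8 and C6 make up a ring of four at the saddle point, and the hydrogen on O2 stays where it is.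

What would one expect of such a ring from the structures alone? The forecaster reasoned that an exchange of bonds within four centres should be costly because the orbitals could not overlap well around so small a ring. It reasoned that the oxygen would have to attack a vinylic carbon whose pi system is engaged. The forecaster thought that the terminal methylene next to C6 should ease the cost somewhat through allylic delocalisation, a mistaken premise, since the bonds that form and break at C6 are vinylic, not allylic. It expected no help from a proton relay. For the geometry the forecaster argued that the carbon-carbon cleavage should be the largest distortion, so that C8-C6 would be well stretched. It expected the new carbon-oxygen contact to be formed to about the same degree.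

How high, then, is the climb? The calculation gives a barrier in electronic energy at B3LYP-D3/TZVP in the gas phase (above the reactant as the data set optimised it on its own) that comes to 76.0 kcal/mol. On the barrier: the blind forecast of 64.0 kcal/mol for the barrier in electronic energy at B3LYP-D3/TZVP in the gas phase (above the reactant as the data set optimised it on its own) lies 12.0 kcal/mol under the calculated value.

What does the ring look like at the saddle point? The calculated geometry has 1.56 Å for C6-O2 and 1.66 Å for C8-C6 and 1.95 Å for C4-O2 at the transition state. On the forming bond: the forecast of 1.92 Å for C6-O2 is 0.36 Å longer than the calculated value. On the breaking carbon-carbon bond: the forecast of 2.12 Å for C8-C6 is 0.46 Å longer than the calculated value.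

Lengths alone do not tell how much bonding is left, and for that a measure must be named: the charges are IAO charges and the bond orders are of Wiberg's kind, in the IAO basis, at B3LYP-D3(BJ)/def2-SVP on the data set's geometries. The calculation gives a bond order of 0.74 for C6-O2 at the transition state and a bond order of 0.77 for C8-C6. For the other two ring bonds it gives a bond order of 0.40 for C4-O2 and a bond order of 1.10 for C8-C4. How far has each bond changed between reactant and product? On the new bond and the carbon-carbon bond: C6-O2 stands at 67% of its change in bond order, and C8-C6 stands at 23% of its change in bond order. On the old carbon-oxygen bond: C4-O2 stands at 59% of its change in bond order. Comparing within this one picture, at the transition state, C6-O2 is further along than C8-C6, and C4-O2 is further along than C8-C6 at the transition state. The guess that the carbon-carbon cleavage would be the largest distortion did not hold. The forming of C6-O2 runs ahead of that cleavage, where the forecaster had expected the two to be about level. Where does that place the saddle point as a whole? In the calculation on average the three forming and breaking bonds stand at 50% of their change in bond order at the transition state, and the transition state is central.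

Does charge pile up on the moving oxygen? The calculation finds a charge of -0.49 e on O2 at the transition state, beside a charge of 0.05 e on C6 and a charge of 0.06 e on C4.

What remains is the balance between the two sides. The calculation gives a reaction energy of 18.6 kcal/mol in electronic energy at B3LYP-D3/TZVP in the gas phase (between the molecules of the two sides, each as the data set optimised it on its own). For the way back it gives a reverse barrier of 57.4 kcal/mol in electronic energy at B3LYP-D3/TZVP in the gas phase (above the separate products, each as the data set optimised it on its own).

Answer: a barrier of 76.0 kcal/mol in electronic energy at B3LYP-D3/TZVP in the gas phase (above the reactant as the data set optimised it on its own); a reaction energy of 18.6 kcal/mol in electronic energy at B3LYP-D3/TZVP in the gas phase (between the molecules of the two sides, each as the data set optimised it on its own).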